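`COc1ccc([C:5]2=[CH:4][C@@:7]3(F)[C:9](=O)[O:3][C@@H:11]2[CH:10]=[CH:8]3)cc1>>O=[C:9]=[O:3].COc1ccc(-[c:5]2[cH:11][cH:10][cH:8][c:7](F)[cH:4]2)cc1`

`O=[C:9]1[O:3][C@@H:11]2[CH:10]=[CH:8][C@@:7]1(F)[CH:4]=[CH:5]2>>O=[C:9]=[O:3].F[c:7]1[cH:8][cH:10][cH:11][cH:5][cH:4]1`

The pair shown is made of two reactions of a single class: from left to right as drawn, a retro-Diels-Alder loss of carbon dioxide from the bicyclic adduct of a 2-pyrone and an alkyne each time.

In both reactions the left-hand side is one bicyclic molecule whose bridgeheads, C7 and C11, are linked by three bridges: C4-C5, C8-C10 and the ester unit C9-O3, with fluorine on C7. The right-hand side of both holds two molecules: carbon dioxide, made of C9, O3 and the carbonyl oxygen on C9, and a benzene ring of C4, C5, C11, C10, C8 and C7, bearing fluorine on C7. Two bonds are gone on the right-hand side: C7-C9 and C11-O3. No new bond joins atoms that stood apart on the left-hand side. O3-C9 rises to a double bond. Within the six-membered ring, C7-C8, C7-C4, C10-C11 and C11-C5, drawn single on the left-hand side, gain double-bond character, and C8-C10 and C4-C5, drawn double there, become bonds of the benzene ring. The changed group stands on C5: the 4-methoxyphenyl member carries a 4-methoxyphenyl group there, the hydrogen member a hydrogen atom. On the left-hand side C5 is an end of C4-C5 and C11-C5 and stands next to C11, which loses O3; C4 lies between C5 and C7, which loses C9. On the right-hand side the group stands on the same atom, now a ring atom with C11 and C4 as neighbours, and C4 lies between it and the fluorine-bearing C7.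

What is compared throughout is the electronic reaction energy at B3LYP-D3(BJ)/def2-SVP; the structures of reactants and products were optimised once, in the gas phase, and both media use them; which member has the lower, that is the more negative, reaction energy is said only for differences above 1.0 kcal/mol; right-hand side less left-hand side, taken between the separate, relaxed molecules of the two sides: that is either member's reaction energy. The 4-methoxyphenyl member's reaction energy in the gas phase amounts to -50.5 kcal/mol, the hydrogen member's to -53.5 kcal/mol; the difference comes to 3.0 kcal/mol, and the lower value belongs to the hydrogen member. For the reaction energy in a conductor-like polarizable continuum model of toluene the calculation returns -48.7 kcal/mol for the 4-methoxyphenyl member and -51.6 kcal/mol for the hydrogen member; the two differ by 2.9 kcal/mol, with the hydrogen member the lower. The difference, the hydrogen member's reaction energy less the 4-methoxyphenyl member's, is what a formal exchange would cost or give: the hydrogen member's reaction forwards together with the 4-methoxyphenyl member's backwards. The 4-methoxyphenyl member's reaction energy shifts by +1.8 kcal/mol between the gas phase and the conductor-like model of toluene; the hydrogen member's shifts by +1.9 kcal/mol; with its sign, the difference is -3.0 kcal/mol before and -2.9 kcal/mol after the change, 0.1 kcal/mol apart. Within the class (326 counted pairs from 245 reactions), a pair's difference changes by a median of 0.1 kcal/mol, against 1.6 kcal/mol for a reaction energy alone, both as sizes; in eight pairs out of ten the change is 0.3 kcal/mol or less; 247 pairs can be ranked in the gas phase, and in the conductor-like model of toluene the ranking is unchanged in 239, reversed in none and lost, as too close, in 8; this pair is part of that count. If a further pair from the class is to be judged, take the difference as it stands in the gas phase and use that value in the conductor-like model of toluene: eight pairs out of ten stay within 0.3 kcal/mol; the ranking is kept in 239 of 247 ranked pairs; for a single reaction energy the median shift is 1.6 kcal/mol, two times the difference's 0.1 kcal/mol or more; what is measured is the change of medium, not the error of the continuum model. Held against that rule, this pair's difference changes by 0.1 kcal/mol, within the rule's 0.3 kcal/mol; and the hydrogen member keeps the lower reaction energy from the gas phase to the conductor-like model of toluene.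

How often such an estimate holds was counted on some computed cases of the class; for further cases it may hold less often.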